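`C[CH3:5].C=[C:9]=[CH:2][CH:7]=[CH2:6]`

Two bonds must form, C5-C9 and C6-H5, and one must break, C5-H5. In `C[CH3:5]`, C5 gives up H5 and attaches to C9 of `C=[C:9]=[CH:2][CH:7]=[CH2:6]`, the carbon that carries two double bonds. H5 passes to C6, the carbon at the other end of the chain, and so moves from one molecule to the other. Between these two ends the bonds of the chain rearrange: C9-C2 drops to a single bond, C2-C7 rises to a double bond, and C6-C7 drops to a single bond. The methylene end on C9 keeps its double bond. The product `C=[C:9](/[CH:2]=[CH:7]\[CH3:6])[CH2:5]C` therefore has an ethyl group on C9, and C6 has become a methyl group. At the saddle point the reacting atoms C5, H5, C6, C7, C2 and C9 form a ring of six atoms.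

The saddle point and the minima on both sides were optimised at B3LYP-D3(BJ)/def2-SVP, and every other level enters as a single point on those geometries. How high is the barrier to this step, and how far does the number differ from level to level? Throughout, barriers are counted from the separated molecules; unless something else is named they are given in electronic energy, in the gas phase, at B3LYP-D3(BJ)/def2-SVP.

Three further levels stand beside the geometry's own. The first keeps the basis set of the optimisation. Computed this way, going from B3LYP-D3(BJ)/def2-SVP to B3LYP/def2-SVP//B3LYP-D3(BJ)/def2-SVP, in electronic energy in the gas phase, raises the barrier, counted from the separated molecules, by 7.2 kcal/mol. The other two differ from the geometry's own level in both functional and basis set. For the first of them, going from B3LYP-D3(BJ)/def2-SVP to M06-2X/def2-TZVP//B3LYP-D3(BJ)/def2-SVP, in electronic energy in the gas phase, raises the barrier, counted from the separated molecules, by 4.9 kcal/mol. For the second, going from B3LYP-D3(BJ)/def2-SVP to ωB97M-V/def2-TZVP//B3LYP-D3(BJ)/def2-SVP, in electronic energy in the gas phase, raises the barrier, counted from the separated molecules, by 5.4 kcal/mol.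

The barriers themselves come next, in the same order of levels. In the calculation, on the geometries optimised at B3LYP-D3(BJ)/def2-SVP, the saddle point's and those of the minima on both sides, the barrier in electronic energy above the separated molecules in the gas phase comes to 51.0 kcal/mol at B3LYP-D3(BJ)/def2-SVP, 58.2 kcal/mol at B3LYP/def2-SVP, 55.9 kcal/mol at M06-2X/def2-TZVP and 56.4 kcal/mol at ωB97M-V/def2-TZVP.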